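What does it take to get from the left side of this reaction to the right? Here is the step, with the reacting atoms labelled: `C[Si:1]Cl.C[SiH:6](C)c1c(F)c(F)c(F)c(F)c1F>>C[Si@@H:1](Cl)[Si:6](C)(C)c1c(F)c(F)c(F)c(F)c1F`. The step drawn here, read from left to right, is an insertion of a silylene into the Si-H bond of a hydrosilane. The silylene in this step bears a chlorine atom on its silicon. Partner A is `C[Si:1]Cl`, which bears Si1, and partner B is `C[SiH:6](C)c1c(F)c(F)c(F)c(F)c1F`, which bears H6 and Si6.

Start with what you can read off the drawing. On the left, Si1 carries a methyl group and a chlorine atom and nothing else. Si6 carries two methyl groups, a six-membered carbon ring with five fluorine atoms, and H6. On the right, Si1 carries its methyl group and chlorine atom plus the former H6 and Si6. So which bonds change? Three of them: Si1-Si6 forms, Si1-H6 forms, and Si6-H6 breaks. Notice that Si1 takes on both new bonds. That leaves you with four questions. What do the three bonds look like at the saddle point? Which partner gives electrons? What does each partner pay to be bent into shape? And how high is the climb?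

Take the saddle point. Does the path pause anywhere on the way there? The path runs in one stage. The optimised structure has Si1-Si6 at 2.43 Å and Si1-H6 at 1.69 Å and Si6-H6 at 1.73 Å at the transition state. For comparison, take Si6-H6 measuring 1.54 Å at the reactant end of the path, then Si1-Si6 measuring 2.35 Å at the product end of the path and Si1-H6 measuring 1.49 Å.

Lengths are one measure, and bond orders are another. The bond orders are of Wiberg's kind, in the IAO basis and the charges are IAO charges, at B3LYP-D3(BJ)/def2-SVP. How far has each bond come? The structure carries Si1-Si6 with a bond order of 0.60 at the transition state, Si1-H6 with a bond order of 0.57 and Si6-H6 with a bond order of 0.36. The three forming and breaking bonds have made 53% of their change in bond order on average, with a synchronicity of 0.93 at the transition state. Where between the two ends does that put it? This is a central transition state.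

Now energies enter the story. Unless something else is named, an energy here is a free energy (harmonic, 1 atm) at ωB97X-D/def2-TZVP on geometries from B3LYP-D3(BJ)/def2-SVP in the gas phase and a barrier is counted from the separated molecules. Which partner gives electrons? Begin with the frontier orbitals. The gap from the HOMO of partner B to the LUMO of partner A at B3LYP-D3(BJ)/def2-SVP, 4.5 eV, is smaller than the gap from the HOMO of partner A to the LUMO of partner B at B3LYP-D3(BJ)/def2-SVP, 5.2 eV. Turning to the charges, partner B has given up 0.12 e of charge at the transition state, and partner A has taken up 0.12 e of charge at the transition state.

What about the bending? The electronic distortion energy of partner B at B3LYP-D3(BJ)/def2-SVP in the gas phase, 23.0 kcal/mol, is larger than that of partner A, 1.7 kcal/mol. Against this stands an electronic interaction energy of -23.7 kcal/mol between the two distorted partners at the transition state at B3LYP-D3(BJ)/def2-SVP in the gas phase.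

So how high is the climb? The calculation gives a barrier that comes to 15.9 kcal/mol in free energy (harmonic, 1 atm) above the separated molecules at ωB97X-D/def2-TZVP//B3LYP-D3(BJ)/def2-SVP in the gas phase. And where does the step end? It closes with a -32.8 kcal/mol reaction energy in free energy (harmonic, 1 atm) between the separate, relaxed molecules of the two sides at ωB97X-D/def2-TZVP//B3LYP-D3(BJ)/def2-SVP in the gas phase.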